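`[Pd:2](<-[P:4](C(C)(C)C)(C(C)(C)C)C(C)(C)C)([CH2:6][CH2:1]c1c(/C=C/C(c2oc(cc2)C)=O)cccc1)[Br:3]`

Next to Pd2 sits the chain we care about, with C6 bound to the metal, C1 bound to C6, and a benzene ring on C1; ortho on that ring hangs a side arm made of a carbon-carbon double bond, a ketone and a furan ring with a methyl group: `[Pd:2](<-[P:4](C(C)(C)C)(C(C)(C)C)C(C)(C)C)([CH2:6][CH2:1]c1c(/C=C/C(c2oc(cc2)C)=O)cccc1)[Br:3]>>[PdH:2]<-1([Br:3])(<-[CH:1](c2c(cccc2)/C=C/C(c2ccc(C)o2)=O)=[CH2:6]1)<-[P:4](C(C)(C)C)(C(C)(C)C)C(C)(C)C`. The ligands on Pd2 at the start include tri-tert-butylphosphine and bromide. The atoms of the side arm carry no labels, and they stand by while the metal works on the chain. The drawing shows a beta-hydride elimination at palladium. In the drawing Pd2-H1 forms while C1-H1 breaks; C1 joins Pd2 as part of the bound alkene. The origin of the geometries and energies is a neural network potential named OrbMol v2. Before reading the shapes, I put a few questions to the drawing. Is H1 already in touch with the metal at the start? It is not drawn, but at the start H1 and C1 are already held by Pd2, an agostic contact. Which groups stand across the metal from each other? At the start C6 stands across Pd2 from P4, at the end the former H1 from Br3, and no rearranged form was examined. How far has H1 travelled by the top of the path? At the start C1-H1 is 1.21 Å, at the transition state 1.61 Å. Pd2-H1 is 1.56 Å at the transition state and 1.51 Å at the end. What happens to the carbons of the chain along the way? Pd2-C1 moves from 2.31 Å at the start to 2.26 Å in the transition state. Pd2-C6 measures 2.12 Å in the transition state, against 2.01 Å at the start and 2.31 Å at the end. At the saddle point C6-C1 reads 1.41 Å; it is 1.48 Å at the start and 1.36 Å at the end. And what do the phosphine and the bromide do meanwhile? Pd2-P4 reads 2.37 Å at the saddle point, against 2.42 Å at the start and 2.31 Å at the end. Pd2-Br3 moves from 2.46 Å at the start to 2.52 Å in the transition structure and to 2.57 Å at the end. The incoming hydrogen also moves relative to the phosphine: the angle P4-Pd2-H1 is 87° in the transition state and 75° at the end. OrbMol v2 was fitted to ωB97M-V/def2-TZVPD; a small network taught at this level on like steps corrected its electronic energies. Now, what does the step cost, and where does it end up? Gas-phase electronic energy is meant, measured from the first minimum. The path crosses a saddle point 1.6 kcal/mol above the start. One initial conformer underlies the barrier. The end lies 4.0 kcal/mol below the start. For your notes, in one direction, forward or back, the barrier is near the error of the method. Keep in mind as well that zero-point energy is left out of the electronic energies, and a hydrogen moves in this step. This is a single step of the cycle, from a complex taken as formed.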